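`CC(=O)[C:5]#[N+:6][O-:9].CC/[CH:7]=[CH:3]/C`

In this pair of molecules, an acetyl group sits on C5, an ethyl group on C7 and a methyl group on C3: `CC(=O)[C:5]#[N+:6][O-:9].CC/[CH:7]=[CH:3]/C>>CC[C@@H:7]1[C:5](C(C)=O)=[N:6][O:9][C@H:3]1C`. The step drawn here, read from left to right, is a 1,3-dipolar cycloaddition of a nitrile oxide to an alkene. The nitrile oxide on the left has a triple bond, C5-N6, with a formal plus charge on N6 and a formal minus charge on O9. The alkene beside it has its double bond, C7-C3, drawn trans, with one hydrogen on each of the two carbons. On the right stands one molecule, a five-membered ring of three carbons, one nitrogen and one oxygen. Two new bonds close it: C5-C7 forms and O9-C3 forms. The two alkene carbons carry different groups, so the partners can join in two ways; the way drawn puts the ethyl-bearing C7 on C5 and the methyl-bearing C3 on O9. C7-C3 drops to a single bond, and C5-N6 drops from a triple to a double bond. No pair of atoms bonded on the left stands unbonded on the right. The formal charges on N6 and O9 are gone from the product, which is drawn neutral at every atom. C7 and C3 are stereocentres in the product, each drawn with a defined configuration. Energies, geometries and harmonic frequencies alike come from B3LYP-D3(BJ)/def2-SVP, gas phase; the class is one in which two molecules become one; both reaction energies are differences between the separate, relaxed molecules of the two sides, product side less reactant side; free energies are for ideal gases at 298.15 K, each species at 1 atm. This step's reaction energy: -49.7 kcal/mol in electronic energy, -31.2 kcal/mol in free energy; the correction is +18.5 kcal/mol. The entropy term alone comes to +15.5 kcal/mol: the product is one molecule where two moved and turned freely, and that motion is now vibration; zero-point energy and thermal enthalpy make up the other +3.0 kcal/mol of the correction. Over all 22,021 computed steps in which two molecules become one, whatever their class, none larger than 28 non-hydrogen atoms, the middle one of the corrections is +18.1 kcal/mol; four in five stay between +16.1 kcal/mol and +19.7 kcal/mol; a step of an unknown class can go by this: add 18.1 kcal/mol to its electronic reaction energy, give or take 2.0 kcal/mol. That count is mostly of cycloadditions, though, and a whole class of any kind can lie outside its margin, often at about 15 kcal/mol. +17.3 kcal/mol is the median correction of 1,539 counted steps of this one class; four in five of them lie from +15.4 kcal/mol to +18.5 kcal/mol; this step lies at the upper end of that range. With the class known, add 17.3 kcal/mol to a further step's electronic reaction energy to get the one in free energy, with a margin of 1.9 kcal/mol (how far that range reaches from its median); it is the correction's spread that the margin measures: how accurate the reaction energy is at this level is another matter. This step by the coarser rule: -31.6 kcal/mol, against -31.2 kcal/mol from the calculation, a gap of 0.4 kcal/mol, inside that rule's margin of 2.0 kcal/mol. The class's rule, worked likewise: -49.7 kcal/mol plus 17.3 kcal/mol gives -32.4 kcal/mol, 1.2 kcal/mol from the computed -31.2 kcal/mol, inside the class's margin of 1.9 kcal/mol; on this step the rule by the count of molecules is the closer of the two.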